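A: Take `Fc1c(F)c(F)[c:4]([CH-:8][O:6][CH2:1][CH:2]=[CH2:9])c(F)c1F>>Fc1c(F)c(F)[c:4]([C@@H:8]([CH2:9][CH:2]=[CH2:1])[O-:6])c(F)c1F`: C9-C8 forms and C1-O6 breaks.

B: Where do C8 and C9 stand in the reactant?

A: C8 is the carbon between the ring and O6. It carries one hydrogen and the formal negative charge, and the ring attached to it bears five fluorines. C9 is the terminal methylene carbon of the allyl group on O6. The chain runs C8, O6, C1, C2, C9, with C8 and C9 at its two ends.

B: And where is the allyl double bond on each side of the arrow?

A: In the reactant it joins C2 and C9, and in the product it joins C2 and C1. C2-C1 rises to a double bond and C9-C2 drops to a single bond.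

B: Which end of the allyl group does C8 take up, then?

A: C9, the end that is free of O6. C1, the carbon that held O6 in the reactant, is the terminal methylene carbon in the product.

B: What is O6 in the product?

A: An alkoxide oxygen, still bonded to C8 and now drawn with the formal negative charge. C8 there carries four different groups: the ring, O6, C9 with the rest of the allyl chain, and hydrogen. The product is drawn as a single enantiomer at C8.

B: And the ring?

A: As drawn, C4 is joined to C8 by a single bond on both sides of the arrow, and the ring keeps its five fluorines.

B: One saddle point joins the two minima. How high is it?

A: No structure was relaxed in a solvent: each number there rests on single points at the gas-phase geometries and is set against the gas phase; energies are electronic, at B3LYP-D3(BJ)/def2-SVP, the barrier counted from the minimum at the reactant end of the path; 0.5 kcal/mol or less counts as about the same. The calculation gives this step a barrier of 6.5 kcal/mol in the gas phase.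

B: Acetonitrile raises the barrier by 1.9 kcal/mol in the conductor-like model and raises it by 2.6 kcal/mol in SMD.

A: Toluene raises the barrier by 1.1 kcal/mol in the conductor-like model and raises it by 1.4 kcal/mol in SMD.

B: Acetonitrile leaves the barrier 0.8 kcal/mol above where toluene leaves it, both in the conductor-like model.

A: The charges are IAO charges.

B: The labelled atoms are C8, O6, C1, C2 and C9 of the chain and the ring carbon C4 on C8, and at them C9-C8 forms, C1-O6 breaks, C2-C1 rises to a double bond and C9-C2 drops to a single bond.

A: The labelled atoms bear 0.15 e more charge, whatever its sign, at the transition state than at the reactant end of the path. In every 100 steps computed alike whose labelled atoms bear over 0.10 e more charge, signs aside, at the transition state, acetonitrile in the conductor-like model lowers the barrier in 64, raises it in 16 and leaves it about the same in 20: this step belongs to the 16 with the higher barrier; in SMD acetonitrile raises this step's barrier. B3LYP-D3(BJ)/def2-SVP puts this step's gas-phase barrier too low: on the same geometries ωB97M-V/def2-TZVP gives 13.6 kcal/mol.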